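What does it cost to bond this radical to this ring? We write the step on the board: `CC[C@@H](Nc1c(Nc2cccc(C(=O)N(C)C)c2O)c(=O)c1=O)[c:5]1occ(Cl)[cH:6]1.F[C:8](F)F>>CC[C@@H](Nc1c(Nc2cccc(C(=O)N(C)C)c2O)c(=O)c1=O)[C:5]1OC=C(Cl)[C@H:6]1[C:8](F)(F)F`. The drawing shows an attack of a small carbon radical on a carbon of a five-membered aromatic ring.

Let us read the left side. The substrate holds a five-membered ring with one oxygen. C5 is bonded to that oxygen and bears the side chain, a carbon with an ethyl group and a nitrogen, and on that nitrogen hangs a four-membered ring with two carbonyl groups. C6 is bonded to C5, carries a hydrogen, and has the chlorine-bearing carbon as its other ring partner. C8 is the radical carbon, with its three fluorines.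

Now the right side. C6-C8 forms, C5-C6 becomes a single bond, and nothing breaks. As drawn, the product has its unpaired electron on C5, which has three bonds.

How long is the forming bond at the saddle point, and how much has the ring bond stretched there? Two lengths frame the ring bond: C5-C6 measuring 1.35 Å at the reactant end of the path and C5-C6 measuring 1.50 Å at the path's product end. The new bond has its own yardstick, C6-C8 measuring 1.53 Å at the path's product end. At the transition state itself, we find C6-C8 of length 2.18 Å in the transition state, with C5-C6 at 1.39 Å at the saddle point.

How high, then, is the climb? Gas-phase free energy (low modes after Grimme, 1 atm and 298 K) is meant, counted from the isolated molecules. Behind the structures and energies stands OrbMol v2 (a neural network potential). The step comes out with a barrier of 14.7 kcal/mol. The barrier rests on one starting conformer.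

And where does the step finish? Our board closes with a reaction energy of -9.7 kcal/mol, between the isolated, relaxed molecules of the two sides. The potential approximates ωB97M-V in def2-TZVPD. To match DFT on steps of this kind, the energy of the separated reactants was raised by four tenths of a kcal/mol.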